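`CC(C)=[C:7]=[O:1].CO[C:5](C)=[C:6]=O`

The bonds C5-C7 and C6-O1 have to be made, and the double bonds C5-C6 and C7-O1 have to be reduced, in `CC(C)=[C:7]=[O:1].CO[C:5](C)=[C:6]=O>>CO[C@:5]1(C)[C:7](=C(C)C)[O:1][C:6]1=O`. The step drawn here, read from left to right, is a [2+2] cycloaddition of two ketenes to a 4-alkylidene beta-lactone (the diketene type).

One partner is dimethylketene. Its cumulated chain runs from the carbon with the two methyl groups through C7 to O1, so C7 is doubly bonded on both sides and carries no other group. The other partner is methoxy(methyl)ketene. Its chain runs from C5 through C6 to an unlabelled oxygen: C5 bears a methoxy group and a methyl group, and C6 bears nothing beyond its two double bonds. The two ketenes enter through different double bonds. Methoxy(methyl)ketene reacts at its carbon-carbon double bond, C5-C6, and dimethylketene at its carbon-oxygen double bond, C7-O1.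

The new bond C5-C7 forms between the substituted end of one ketene and the oxygen-bearing carbon of the other, and it joins carbon to carbon. The new bond C6-O1 joins the oxygen-bearing carbon of the methoxy ketene to the oxygen of dimethylketene. C5-C6 drops to a single bond, and C7-O1 drops to a single bond. Neither of these two breaks outright, so the atoms they link stay linked.

Read around the product, the atoms C5, C7, O1 and C6 close a four-membered ring, with O1 as its ring oxygen. The double bond from C7 to the carbon with the two methyl groups stays in place and now stands outside the ring as the alkylidene group. The double bond from C6 to the unlabelled oxygen also stays, as the lactone carbonyl. The methoxy group and the methyl group remain on C5, which now has four different neighbours: the methoxy oxygen, the methyl carbon, C6 and C7. C5 is therefore a stereocentre, drawn here in one configuration, and it lies in the ring between the carbonyl carbon C6 and the alkylidene carbon C7.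

Counted from the complex of the two partners, the energies are electronic, at B3LYP-D3(BJ)/def2-SVP in the gas phase; how far a bond has come is measured by the share made of its change in Wiberg bond order from end to end of the path. The step has a barrier of 18.4 kcal/mol and a reaction energy of -38.2 kcal/mol. At the saddle point C5-C7 measures 2.11 Å (bond order 0.31) and C6-O1 measures 2.24 Å (bond order 0.16). The 251 steps of its class, computed alike, have a median of 33% for how far the two forming bonds have come at the saddle point, and eight of ten lie between 26% and 44%; here it is 24% on the mean: this step lies under the lower end of that span. Up to a reaction energy of -30.8 kcal/mol, their median, these steps make up the more downhill half, with saddle points at a median of 28%; the other half at 39%: in this class the bonds have come less far at the saddle points of the more downhill steps; this step is of the more downhill half. Beside two other classes computed alike, from the most downhill on, each with its median reaction energy and the median of how far the bonds have come at its saddle points: a 1,3-dipolar cycloaddition of a nitrile oxide to an alkene, 1,461 steps: -34.6 kcal/mol, 26%; this step's class, 251 steps: -30.8 kcal/mol, 33%; a [2+2] cycloreversion of a beta-lactone to a ketene and a carbonyl compound, 143 steps: +25.4 kcal/mol, 62%. Of every 100 steps of this step's class 97 have the bond in C5-C7's place further along at the saddle point, 0 the one in C6-O1's place, and in 3 the two are level or no call can be made; in this step C5-C7 is the further along. On a next step of this step's class allow for 11 points to either side of the class's median: eight of ten or more of its steps lie within that; less far the more downhill that next step is. At the more reliable ωB97M-V/def2-TZVP the median reaction energy for the 1,3-dipolar cycloaddition of a nitrile oxide to an alkene would be about -45 kcal/mol in place of -34.6 kcal/mol.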